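Start with what is drawn. The diene `[CH2:5]=[CH:6][C:9](=[CH2:1])Br` carries a bromine on its inner carbon C9, with C1 and C5 as its two methylene ends. The partner `[CH2:7]=[CH:3]C=O` has a formyl group on C3, while C7 is a plain methylene end. Two bonds form, C5-C3 and C1-C7, and a six-membered carbon ring results in `O=C[C@H:3]1[CH2:5][CH:6]=[C:9](Br)[CH2:1][CH2:7]1`. In that product the formyl-bearing C3 is joined to C5, the diene end remote from the bromine. C6-C9 rises to a double bond, and the bromine stays on it, while C5-C6, C1-C9 and C3-C7 drop to single bonds. The path treated is the exo one, with the formyl group s-cis to the C3-C7 double bond.

The forecaster reasoned that bromine pulls on the diene electrons while giving a share back, so that the diene should remain a fair nucleophile. It reasoned that the formyl group drains the C3-C7 double bond, so the pairing should be a good one. The forecaster thought the exo approach would cost something extra, yet it expected the climb to stay within ordinary reach. For the reaction energy the forecaster argued that two pi bonds are exchanged for two sigma bonds in a relaxed ring, which should release plenty of energy. It thought the bromine on the new alkene and the lost conjugation of the formyl group would trim that release.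

Now the energies need a convention: barriers are counted from the separated molecules; unless something else is named they are given in electronic energy, in the gas phase, at ωB97M-V/def2-TZVP//B3LYP-D3(BJ)/def2-SVP. On those terms the saddle point stands at a barrier of 16.9 kcal/mol in electronic energy above the separated molecules at ωB97M-V/def2-TZVP//B3LYP-D3(BJ)/def2-SVP in the gas phase. On the height of the climb: the blind forecast of 19.0 kcal/mol for the barrier in electronic energy above the separated molecules at ωB97M-V/def2-TZVP//B3LYP-D3(BJ)/def2-SVP in the gas phase was 2.1 kcal/mol too high. The product side comes out with a reaction energy of -46.9 kcal/mol in electronic energy between the separate, relaxed molecules of the two sides at ωB97M-V/def2-TZVP//B3LYP-D3(BJ)/def2-SVP in the gas phase. The blind forecast of -39.0 kcal/mol for the reaction energy in electronic energy between the separate, relaxed molecules of the two sides at ωB97M-V/def2-TZVP//B3LYP-D3(BJ)/def2-SVP in the gas phase was 7.9 kcal/mol too high.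

That same saddle point can be quoted in other kinds of energy. As a start, going from electronic energy to electronic energy with zero-point energy at B3LYP-D3(BJ)/def2-SVP in the gas phase raises the barrier, counted from the separated molecules, by 2.0 kcal/mol. With thermal terms included, the calculation has a barrier of 18.1 kcal/mol in enthalpy above the separated molecules at ωB97M-V/def2-TZVP//B3LYP-D3(BJ)/def2-SVP in the gas phase. The free energy of activation is the difference in free energy between the transition state and the starting molecules, the quantity that enters a rate expression. For this step it amounts to a barrier of 31.4 kcal/mol in free energy (harmonic, 1 atm) above the separated molecules at ωB97M-V/def2-TZVP//B3LYP-D3(BJ)/def2-SVP in the gas phase. Treating the soft vibrations differently leads to a barrier of 32.0 kcal/mol in free energy (low modes after Grimme, 1 atm) above the separated molecules at ωB97M-V/def2-TZVP//B3LYP-D3(BJ)/def2-SVP in the gas phase. Changing the standard state as well leaves a barrier of 30.1 kcal/mol in free energy (low modes after Grimme, 1 M) above the separated molecules at ωB97M-V/def2-TZVP//B3LYP-D3(BJ)/def2-SVP in the gas phase.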